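For the step `[OH+]=C([CH:4]=[CH2:7])[C:1](Br)=[CH2:2]>>OC1=[C:1](Br)[CH2:2][CH2:7][CH+:4]1`, how far along its path does the saddle point lie, and where does that place it among the steps of its class?

One bond has to be made, C7-C2, and no bond has to be broken outright. Three double bonds give way instead: C7-C4 drops to a single bond, C1-C2 drops to a single bond, and so does the carbon-oxygen bond, while the bond from the carbonyl carbon to C1 rises to a double bond. The step drawn here, read from left to right, is a Nazarov cyclisation.

The reactant is a protonated ketone. Its carbonyl carbon carries no label; it bears the oxygen, which holds one hydrogen and the formal positive charge, and it links two alkenyl arms. Read along the carbon chain, the reactant runs C7, C4, carbonyl carbon, C1, C2: five carbons in an open line, with the oxygen on the middle one. One arm is a plain vinyl group: C4 carries one hydrogen and stands next to the carbonyl carbon, and C7 is the methylene end of that arm. In the other arm, C1 carries a bromine atom and stands next to the carbonyl carbon, and C2 is the methylene end. C7 and C2 are the two ends of the chain, each with two hydrogens, and they are unbonded in the reactant. Of the four labelled atoms, C1 alone bears a substituent other than hydrogen, and that substituent is the bromine.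

Joining C7 to C2 links the ends of the chain, so a ring closes. The product has a five-membered carbocycle, made of the four labelled carbons and the former carbonyl carbon. C2 and C7 are neighbouring methylene groups in it, each with its two hydrogens. C1 keeps its bromine and is joined by the one ring double bond to the carbon that now carries a neutral hydroxyl group. C4 keeps its hydrogen, stands next to that same carbon, and bears the formal positive charge, which the reactant has on oxygen. Both structures carry one positive charge overall.

Counted from the minimum at the reactant end of the path, the energies are electronic, at B3LYP-D3(BJ)/def2-SVP in the gas phase; how far a bond has come is measured by the share made of its change in Wiberg bond order from end to end of the path. 13.0 kcal/mol is the barrier, -16.6 kcal/mol the reaction energy. At the saddle point C7-C2 measures 2.21 Å (bond order 0.38). At the saddle point the forming bond has come 36% of its way; its class, 34 steps computed alike, has a median of 45%, with eight of ten from 36% to 51%: this step lies at the lower edge of that span. These steps split at their median reaction energy, -2.8 kcal/mol: the half with the lower reaction energies has its saddle points at a median of 38%, the other half at 48%: in this class the bonds have come less far at the saddle points of the steps with the lower reaction energies; this step is of the half with the lower reaction energies. Taken class by class, 87 classes computed alike: the classes' saddle points lie at a median of 27% in the third with the most downhill median reaction energies (-107.9 kcal/mol to -31.5 kcal/mol), 39% in the middle third, 51% in the third at the uphill end (-9.5 kcal/mol to +39.7 kcal/mol); this step's class, at -2.8 kcal/mol, belongs to the last third; for related steps textbooks know this direction, the more downhill the earlier the saddle point, as the Hammond postulate.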